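The drawing `CCC(=O)[C:8]#[N+:9][S-:2].CC(C)(C)[C:1]#[CH:5]>>CCC(=O)[c:8]1[n:9][s:2][c:1](C(C)(C)C)[cH:5]1` puts a propanoyl group on C8 of one molecule and a tert-butyl group on C1 of the other, while C5 carries a single hydrogen. As drawn, from left to right, this step is a 1,3-dipolar cycloaddition of a nitrile sulfide to an alkyne. The nitrile sulfide `CCC(=O)[C:8]#[N+:9][S-:2]` offers a chain of three reacting atoms: C8, N9 and S2, in that order. C8 is triple-bonded to N9, and N9 is singly bonded to S2. As drawn, N9 carries the positive formal charge and S2 the negative one. Next to C8 stands the ketone carbonyl carbon, and its oxygen and ethyl group lie outside the bonds that change. The alkyne `[CH:5]#[C:1]C(C)(C)C` offers two reacting atoms, joined by the C5-C1 triple bond. C1 is the inner carbon, bonded to the central carbon of the tert-butyl group, and C5 is the terminal carbon. The labels pair the ends in one way: the end of the nitrile sulfide that bears the propanoyl group meets the alkyne carbon that bears the hydrogen, and the sulfur end meets the carbon that bears the tert-butyl group. Two bonds form, C8-C5 and S2-C1, and the nitrogen-sulfur link stays in place. C8-N9 and C5-C1 are triple bonds on the left of the drawing and ring bonds on the right. The product `CCC(=O)[c:8]1[cH:5][c:1](C(C)(C)C)[s:2][n:9]1` holds a new five-membered ring with one nitrogen and one sulfur side by side. In it, C8 bears the propanoyl group, C1 the tert-butyl group and C5 its hydrogen, and the formal charges are gone. The geometries come from B3LYP-D3(BJ)/def2-SVP; the barriers, electronic energies in the gas phase, count from the complex of the two partners. The two molecules first bind to a complex that lies 6.8 kcal/mol below them at B3LYP-D3(BJ)/def2-SVP; from the separated molecules the saddle point stands at 0.0 kcal/mol: the barriers here count from the complex, where the climb starts. One caution: in a basis of this size each partner borrows the other's basis functions once the two are close, which lowers the complex and the transition state by a few kcal/mol against the separated molecules (basis-set superposition). This step's barrier reads 6.8 kcal/mol at B3LYP-D3(BJ)/def2-SVP and 7.9 kcal/mol at B3LYP-D3(BJ)/def2-TZVP, a move by +1.1 kcal/mol. In its class, 363 steps computed alike, the same change comes to +0.5 kcal/mol in the median and to between -0.4 kcal/mol and +1.0 kcal/mol in eight of ten: this step lies over the upper end of that span. The class's median move, +0.5 kcal/mol, is small: what counts on a next step of this class computed alike is the allowance: the barrier at B3LYP-D3(BJ)/def2-SVP with the median added came within 0.9 kcal/mol of the barrier at B3LYP-D3(BJ)/def2-TZVP in eight of ten or more of these steps. For this step too the sum came within the allowance: 7.3 kcal/mol, 0.6 kcal/mol from its barrier at B3LYP-D3(BJ)/def2-TZVP; the allowance is the longer of the span's two sides, so a step beyond the span's nearer end can still lie within the allowance; taken as it is, the barrier at B3LYP-D3(BJ)/def2-SVP misses that at B3LYP-D3(BJ)/def2-TZVP by 1.1 kcal/mol; this step is one of the 363 steps counted.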